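Notes to self on this step, structures first: `Clc1ccc([N:6]=[N+:2]=[N-:5])cc1.CCO[C:9](C)=[CH2:3]>>CCO[C@:9]1(C)[N:5]=[N:2][N:6](c2ccc(Cl)cc2)[CH2:3]1`.

The forecaster thought first of the ethoxy group on C9, which would make the alkene electron rich. It reasoned that this group would polarize the double bond and make the methylene carbon C3 the nucleophilic end. C9 should then be able to bear a developing positive charge through the oxygen lone pairs.

The step drawn here, read from left to right, is a 1,3-dipolar cycloaddition of an azide to an alkene. Partner A is `[N-:5]=[N+:2]=[N:6]c1ccc(Cl)cc1`, which bears N2, N5 and N6, and partner B is `[CH2:3]=[C:9](C)OCC`, which bears C3 and C9.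

Reading the drawing: N6 carries the chlorinated aryl ring, N5 is the terminal nitrogen and N2 sits between them. C3 is the methylene end, and C9 carries the methyl and ethoxy groups. Two bonds form, N6-C3 and N5-C9. The product ring holds C9, N5, N2, N6 and C3, five atoms in all. As drawn, N6-N2 drops to a single bond, and C3-C9 drops to a single bond.

Back to the forecaster's line of thought. The forecaster reasoned that the azide would be the electrophilic partner, but mistook N6 for its most electrophilic site, which in an azide is the terminal nitrogen, here N5. It expected the leading interaction to run between C3 and N6, with N6-C3 the more advanced bond and the shorter of the two. N5-C9 should lag, since the methyl and ethoxy groups would shield C9 and the polar stabilization of a partly positive C9 would let that bond remain long.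

For the height of the climb, the forecaster reasoned that the azide would have to bend and that the donor group and what it mistook for matching polarization (C3 and N6 are in fact both nucleophilic ends) would lower the cost relative to an unactivated alkene. The forecaster judged that bond formation averaged over both bonds, the bending of the azide and the pyramidalization of the alkene carbons would place the transition state at the middle of the path.

On to the calculation: here the level is ωB97M-V/def2-TZVP//B3LYP-D3(BJ)/def2-SVP in the gas phase, energies are told in electronic energy and a barrier is measured from the separated molecules, save where something else is named. The frontier orbitals come in before any height. Partner A has the HOMO of partner A at -6.4 eV at B3LYP-D3(BJ)/def2-SVP and the LUMO of partner A at -1.3 eV at B3LYP-D3(BJ)/def2-SVP. Partner B has the HOMO of partner B at -6.0 eV at B3LYP-D3(BJ)/def2-SVP and the LUMO of partner B at 0.8 eV at B3LYP-D3(BJ)/def2-SVP. Pairing them up, the gap from the HOMO of partner B to the LUMO of partner A at B3LYP-D3(BJ)/def2-SVP, 4.7 eV, is smaller than the gap from the HOMO of partner A to the LUMO of partner B at B3LYP-D3(BJ)/def2-SVP, 7.2 eV.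

For the step as a whole the calculation gives a -28.3 kcal/mol reaction energy at ωB97M-V/def2-TZVP//B3LYP-D3(BJ)/def2-SVP in the gas phase, in electronic energy, between the separate, relaxed molecules of the two sides.

As for the height of the climb, on the geometries optimised at B3LYP-D3(BJ)/def2-SVP, the saddle point's and those of the minima on both sides, the barrier in electronic energy above the separated molecules in the gas phase comes to 19.5 kcal/mol at B3LYP-D3(BJ)/def2-SVP, 17.6 kcal/mol at B3LYP-D3(BJ)/6-31G(d), 23.7 kcal/mol at M06-2X/6-31G(d), 23.1 kcal/mol at PBE0-D3(BJ)/def2-TZVP and 26.5 kcal/mol at ωB97M-V/def2-TZVP. The blind forecast of 19.0 kcal/mol for the barrier in electronic energy above the separated molecules at ωB97M-V/def2-TZVP//B3LYP-D3(BJ)/def2-SVP in the gas phase came out 7.5 kcal/mol too low.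

The saddle point itself has a single imaginary frequency of 373i cm-1, and along the path the bonds change in one stage.

Start at the methylene end, where the optimised structure has an N6-C3 distance of 2.14 Å at the transition state. The forecast of 2.10 Å for N6-C3 came out 0.04 Å too short, which counts as a hit.

The other new bond, at C9, stands at an N5-C9 distance of 2.18 Å. The forecast of 2.40 Å for N5-C9 came out 0.22 Å too long.

Motion along the reaction coordinate is worth a note too: N6-C3 makes up 41% of the stretching of the two forming bonds in the imaginary mode, and N5-C9 makes up 59% of the stretching of the two forming bonds in the imaginary mode. In the finished ring the calculation has an N6-C3 distance of 1.45 Å at the product end of the path and an N5-C9 distance of 1.50 Å.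

How far have the bonds come at the saddle point? Charges are IAO charges and bond orders are Wiberg bond orders in the IAO basis, at B3LYP-D3(BJ)/def2-SVP.

Between the two molecules, partner A has taken up 0.14 e of charge at the transition state. At N6 the reactant side has -0.25 e on N6 at the reactant end of the path, beside -0.17 e on N6 at the transition state. At C3 the pair of values is -0.37 e on C3 at the reactant end of the path and -0.28 e on C3 at the transition state.

The two new bonds stand at an N6-C3 bond order of 0.33 and an N5-C9 bond order of 0.32. The bonds already present in the azide and the alkene show an N6-N2 bond order of 1.38, a C3-C9 bond order of 1.46 and an N5-N2 bond order of 2.07.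

In terms of progress, on average the two forming bonds stand at 34% of their change in bond order, with a synchronicity of 0.99 at the transition state. The blind forecast that the transition state would be central does not hold: the transition state is early.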